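Study notes on one step. The forecaster could see the drawn structures, the bonds that change, the level, the medium and what was asked. It could see no number of the calculation, so everything in its reasoning comes from reading the molecules.

The step as drawn: `O=c1o[cH:9][cH:8][cH:6][cH:2]1.CC(=O)N(C)[CH:4]=[CH2:3]>>CC(=O)N(C)[C@@H:4]1[C@@H:9]2OC(=O)[C@@H:2]([CH:6]=[CH:8]2)[CH2:3]1`.

As drawn, from left to right, this step is a Diels-Alder reaction of a 2-pyrone with an alkene.

Partner A is `O=c1[cH:2][cH:6][cH:8][cH:9]o1`, which bears C2, C6, C8 and C9, and partner B is `[CH2:3]=[CH:4]N(C)C(C)=O`, which bears C3 and C4.

Reading the structures first. Partner A is a six-membered ring in which the ring oxygen stands between the carbonyl carbon and C9. C2 stands next to the carbonyl carbon, and C6 and C8 link C2 to C9. In partner B, C4 carries the nitrogen of the amide group and C3 is the methylene end. Two bonds form, C2-C3 and C9-C4, and C3-C4 drops to a single bond.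

Now the forecaster's line of thought. The forecaster mistakenly reasoned that the carbonyl neighbour C2 would be the electron-poor end of partner A and that the oxygen-bound C9 would be its electron-rich end; in a 2-pyrone it is the other way round. The forecaster reasoned that the amide nitrogen would push density onto C3 and that C4 would carry the developing positive character. The forecaster concluded that C2-C3 should be the clearly advanced bond at the transition state and that C9-C4 should lag. It expected a short C2-C3 and a clearly longer C9-C4. For the barrier, the forecaster reasoned that partner A would give up its delocalization and that partner B would be only moderately activated. Having mistaken C2 for the electron-poor end, it expected the supposed match between C3 and C2 to help. The forecaster pictured a central transition state from the overall development of the bond orders.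

On to the calculation. The saddle point has a single imaginary frequency of 533i cm-1. The path runs in one stage.

Geometry comes next. The optimised structure has C2-C3 at 2.11 Å at the transition state, and the forecast of 2.05 Å for C2-C3 came out 0.06 Å too short, which counts as a hit. Across the other new bond, the same structure has C9-C4 at 2.19 Å, and the forecast of 2.55 Å for C9-C4 came out 0.36 Å too long. For scale, the finished bonds give C2-C3 at 1.56 Å at the product end of the path and C9-C4 at 1.55 Å.

How far have the bonds come? A note for later: bond orders are Wiberg bond orders in the IAO basis and charges are IAO charges, at B3LYP-D3(BJ)/def2-SVP. The calculation has a C2-C3 bond order of 0.46 at the transition state and a C9-C4 bond order of 0.39. C2-C3 has made 48% of its change in bond order, and C9-C4 has made 41% of its change in bond order. On average the two forming bonds stand at 45% of their change in bond order. The same structure comes with a synchronicity of 0.92 at the transition state. The blind forecast that the transition state would be central holds: this is a central transition state.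

The imaginary mode splits its motion this way: C2-C3 makes up 48% of the stretching of the two forming bonds in the imaginary mode, and C9-C4 makes up 52% of the stretching of the two forming bonds in the imaginary mode.

Then the bonds inside each molecule. Within partner A the computed structure has a C6-C8 bond order of 1.52 at the transition state, a C2-C6 bond order of 1.29 and a C8-C9 bond order of 1.34. Within partner B there is a C3-C4 bond order of 1.37.

Orbitals and charge flow. The gap from the HOMO of partner A to the LUMO of partner B at B3LYP-D3(BJ)/def2-SVP, 6.5 eV, is larger than the gap from the HOMO of partner B to the LUMO of partner A at B3LYP-D3(BJ)/def2-SVP, 4.3 eV. Partner A has taken up 0.07 e of charge at the transition state, and partner B has given up 0.07 e of charge at the transition state.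

Now the energies. Barriers are counted from the separated molecules; unless something else is named they are given in electronic energy, in the gas phase, at ωB97M-V/def2-TZVP//B3LYP-D3(BJ)/def2-SVP. Across the whole step, the calculation arrives at a -25.6 kcal/mol reaction energy in electronic energy between the separate, relaxed molecules of the two sides at ωB97M-V/def2-TZVP//B3LYP-D3(BJ)/def2-SVP in the gas phase.

What does it cost to reach the saddle point? The 26.3 kcal/mol of electronic energy to distort partner A, the 15.1 kcal/mol of electronic energy to distort partner B and the electronic interaction energy of -23.6 kcal/mol between them add up to the barrier of 17.8 kcal/mol in electronic energy above the separated molecules at B3LYP-D3(BJ)/def2-SVP in the gas phase.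

A check on the medium: going from the gas phase to the SMD (solvation model based on density) continuum model of toluene at B3LYP-D3(BJ)/def2-SVP, in electronic energy, raises the barrier, counted from the separated molecules, by 1.2 kcal/mol.

Finally the barrier itself. On the geometries optimised at B3LYP-D3(BJ)/def2-SVP, the saddle point's and those of the minima on both sides, the barrier in electronic energy above the separated molecules in the gas phase comes to 17.8 kcal/mol at B3LYP-D3(BJ)/def2-SVP, 14.5 kcal/mol at PBE0-D3(BJ)/def2-SVP, 20.3 kcal/mol at ωB97X-D/def2-SVP, 24.9 kcal/mol at ωB97X-D/def2-TZVP and 22.0 kcal/mol at ωB97M-V/def2-TZVP. The blind forecast of 22.0 kcal/mol for the barrier in electronic energy above the separated molecules at ωB97M-V/def2-TZVP//B3LYP-D3(BJ)/def2-SVP in the gas phase came out exactly right, which counts as a hit.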